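What is the barrier of the step `C[C@@H:6]1[CH2:11][c:2]2[cH:4][cH:10][cH:8][cH:1][c:7]21>>C/[CH:6]=[c:7]1/[c:2](=[CH2:11])[cH:4][cH:10][cH:8][cH:1]1` at two levels of theory, where does it stand among its class, and what allowance does a next step of that class call for? C6 bears a methyl group and one hydrogen, C11 bears two hydrogens, and C2 and C7 carry no group outside the rings. The methyl group is the one substituent of the reactant other than hydrogen, and C6 is a stereocentre as drawn. The reactant is a benzene ring fused to a four-membered ring, and the two rings share one bond. The four-membered ring runs through C6, C11, C2 and C7, with C2-C7 as the shared bond. The benzene ring runs from C2 through C4, C10, C8 and C1 back to C7, and each of those four carbons bears one hydrogen. As drawn, from left to right, this step is an electrocyclic ring opening of a cyclobutene. The bond C6-C11 breaks, and this opens the four-membered ring. C6-C7 rises to a double bond, and C2-C11 rises to a double bond as well. C2-C7 drops to a single bond, and C2-C4 drops to a single bond too. C4-C10 and C8-C1 gain double-bond character. The product `[CH2:11]=[c:2]1[cH:4][cH:10][cH:8][cH:1]/[c:7]1=[CH:6]\C` keeps one ring, of six carbons, with two double bonds inside it and two outside it. C11 is now a terminal methylene group on C2. C6 keeps its methyl group and its hydrogen and is no longer a stereocentre, and its new double bond to C7 is drawn with the methyl group trans to C2. On geometries from B3LYP-D3(BJ)/def2-SVP throughout: electronic energies in the gas phase, with barriers from the reactant at its lowest located minimum. At M06-2X/def2-TZVP this step's barrier is 43.6 kcal/mol, at ωB97M-V/def2-TZVP 44.6 kcal/mol: a move by +1.0 kcal/mol. Its class, 208 steps computed alike, has a median of +0.3 kcal/mol for that change, with eight of ten from 0.0 kcal/mol to +0.9 kcal/mol: this step lies over the upper end of that span. The class's median move, +0.3 kcal/mol, is small: what counts on a next step of this class computed alike is the allowance: the barrier at M06-2X/def2-TZVP with the median added came within 0.6 kcal/mol of the barrier at ωB97M-V/def2-TZVP in eight of ten or more of these steps. Tried on this step: 43.9 kcal/mol expected, 44.6 kcal/mol found at ωB97M-V/def2-TZVP: off by 0.7 kcal/mol, outside the allowance.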